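The forecaster could see the drawn structures, the bonds that change, the level and the medium, and it could see no number from the calculation. The reaction as drawn is `C#[CH:5].C/[CH:4]=[C:3](/C)N>>C#[C:5][C@H:4](C)[C@H:3](C)N`. Partner A is `C#[CH:5]`, which bears C5 and H5, and partner B is `C/[CH:4]=[C:3](/C)N`, which bears C3 and C4. In the drawing, C3 carries the amino group and a methyl group, C4 carries a methyl group and a hydrogen, and C5 is the end of the triple bond that holds H5. In the product, C5 is joined to C4 and the former H5 is bonded to C3. The bond C4-C5 forms, C3-H5 forms, C5-H5 breaks and C3-C4 drops to a single bond.

The forecaster reasoned that the carbon-hydrogen bond of partner A would add across the double bond of partner B through a closed array of four atoms. It thought that such an array would be unfavorable for the orbitals, and it judged that this would set the height of the barrier. The forecaster expected the amino group on C3 and the mildly acidic H5 to help only in part. It reasoned that negative character on C5 would meet an electron-rich C4 and that this would offer little stabilization. The forecaster judged that the methyl groups on C3 and C4 would do nothing to lower the barrier. For the saddle point the forecaster pictured a fairly compact array, with C4-C5 already short and C5-H5 stretched but unbroken. H5 should stand roughly midway between C5 and C3. The forecaster concluded that the closed arrangement would pull the saddle point toward the middle of the path, so the transition state should be central.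

Now the calculation. The path has a single stage, and the saddle point carries a single imaginary frequency of 1189i cm-1. Of the stretching of the three forming and breaking bonds in the imaginary mode, C5-H5 makes up 56%.

Take the new carbon-carbon bond. The path ends with C4-C5 measuring 1.47 Å at the product end of the path. The optimised saddle point has C4-C5 measuring 2.44 Å at the transition state. The forecast of 2.20 Å for C4-C5 came out 0.24 Å too short. The carbon-hydrogen bond of partner A starts from C5-H5 measuring 1.08 Å at the reactant end of the path. At the saddle point the same structure shows C5-H5 measuring 1.70 Å at the transition state. The forecast of 1.35 Å for C5-H5 came out 0.35 Å too short. For the hydrogen's new partner, the saddle point has C3-H5 measuring 1.27 Å, and the path ends with C3-H5 measuring 1.10 Å at the product end of the path. At the saddle point H5 thus stands nearer to C3 than to C5, rather than roughly midway as forecast.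

Next the bonds themselves. Bond orders are Wiberg bond orders in the IAO basis and charges are IAO charges, at B3LYP-D3(BJ)/def2-SVP. The saddle point has a C3-H5 bond order of 0.47 at the transition state, a C4-C5 bond order of 0.24 and a C5-H5 bond order of 0.14. For the drawn double bond, the same structure gives a C3-C4 bond order of 1.25. C3-H5 has covered 50% of the way to its product bond order, while C4-C5 has covered 22% of the way to its product bond order. C5-H5 has covered 85% of the way to its product bond order, and on average the three forming and breaking bonds stand at 52% of their change in bond order. On the position of the saddle point, the blind forecast that the transition state would be central holds: the saddle point is central. C5-H5 is further along than C3-H5 at the transition state, and along the path C5-H5 changes before C4-C5.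

Then the charges. The reactant end has a charge of -0.18 e on C5 at the reactant end of the path, and the saddle point has a charge of -0.42 e on C5 at the transition state. For C4, the reactant end has a charge of -0.25 e on C4 at the reactant end of the path, and the saddle point has a charge of 0.09 e on C4 at the transition state. Partner A has taken up 0.31 e of charge at the transition state, and partner B has given up 0.31 e of charge at the transition state. For the frontier orbitals, the gap from the HOMO of partner B to the LUMO of partner A at B3LYP-D3(BJ)/def2-SVP, 6.2 eV, is smaller than the gap from the HOMO of partner A to the LUMO of partner B at B3LYP-D3(BJ)/def2-SVP, 9.1 eV.

Last come the energies. The level is M06-2X/def2-TZVP//B3LYP-D3(BJ)/def2-SVP in the gas phase and the energies are given in electronic energy, unless something else is named; a barrier is counted from the complex of the two partners. The step as a whole comes with a -18.4 kcal/mol reaction energy in electronic energy between the minima at the two ends of the path at M06-2X/def2-TZVP//B3LYP-D3(BJ)/def2-SVP in the gas phase. For the cost of distortion, the electronic distortion energy of partner B at B3LYP-D3(BJ)/def2-SVP in the gas phase, 12.4 kcal/mol, is smaller than that of partner A, 84.2 kcal/mol. The 84.2 kcal/mol of electronic energy to distort partner A, the 12.4 kcal/mol of electronic energy to distort partner B and the electronic interaction energy of -17.0 kcal/mol between them add up to the barrier of 79.6 kcal/mol in electronic energy above the separated molecules at B3LYP-D3(BJ)/def2-SVP in the gas phase. The computed climb for the step comes out as a barrier of 87.1 kcal/mol in electronic energy above the complex of the two partners at M06-2X/def2-TZVP//B3LYP-D3(BJ)/def2-SVP in the gas phase. The blind forecast of 40.0 kcal/mol for the barrier in electronic energy above the complex of the two partners at M06-2X/def2-TZVP//B3LYP-D3(BJ)/def2-SVP in the gas phase came out 47.1 kcal/mol too low.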